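Let us begin with what the board shows. In `CC[C:5]#[N+:2][N-:4]C` an ethyl group sits on C5 and a methyl group sits on N4. C5 is joined to N2 by a triple bond as drawn, N2 carries the formal plus charge, and N4 carries the formal minus charge. N2 has two neighbours, C5 and N4. In `COC[C:6]#[N:3]` a methoxymethyl group sits on C6, with a methylene unit between C6 and the ether oxygen. C6 is joined to the terminal N3 by a triple bond, and this molecule carries no formal charges.

Now the whole change across the arrow: `CC[C:5]#[N+:2][N-:4]C.COC[C:6]#[N:3]>>CC[c:5]1[n:2][n:4](C)[c:6](COC)[n:3]1`. As drawn, from left to right, this step is a 1,3-dipolar cycloaddition of a nitrile imine to a nitrile.

Comparing the two sides, we see two bonds form, C5-N3 and N4-C6. Each one joins a carbon of one molecule to a nitrogen of the other. The product is a five-membered ring with no formal charges drawn. Going round it we meet C5, N2, N4, C6 and N3, and then C5 again. The ethyl group is still on C5, the methyl group is still on N4, and the methoxymethyl group is still on C6. N2 and N3 carry no substituent.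

Before we walk along the path, two conventions go up on the board. Barriers are counted from the complex of the two partners; unless something else is named they are given in electronic energy, in the gas phase, at B3LYP-D3(BJ)/def2-SVP. Bond orders are Wiberg bond orders in the IAO basis.

We start from the reactant end and keep our eyes on two pairs of atoms, C5 with N3 and N4 with C6. 25% into the stretch of the path in which the bonds change, the electronic energy at B3LYP-D3(BJ)/def2-SVP in the gas phase stands at 9.7 kcal/mol above the complex of the two partners; C5-N3 is 2.25 Å long (bond order 0.18), N4-C6 is 2.29 Å long (0.19).

Where does the transition state lie? The transition state comes at 29% of the stretch of the path in which the bonds change. How high does it stand? The climb comes out as a barrier of 9.8 kcal/mol in electronic energy above the complex of the two partners at B3LYP-D3(BJ)/def2-SVP in the gas phase. Beside it stands a barrier of 11.3 kcal/mol in electronic energy above the complex of the two partners at ωB97M-V/def2-TZVP//B3LYP-D3(BJ)/def2-SVP in the gas phase. How far have the bond changes come at the transition state? Judged by how far the bond changes have come at the transition state, 18% on average (under 40% early, over 60% late), the transition state is early; the per cent of the stretch says where it lies on the way, which is another measure. Along the path the bonds change in one stage.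

We go on along the path and look again at the same two pairs, C5 with N3 and N4 with C6. 99% into the stretch of the path in which the bonds change, the electronic energy at B3LYP-D3(BJ)/def2-SVP in the gas phase stands at 58.2 kcal/mol below the complex of the two partners; C5-N3 is 1.40 Å long (bond order 1.24), N4-C6 is 1.43 Å long (1.20). At 99% of that stretch the path is not yet at its end: the energy there lies 20.6 kcal/mol above the minimum at the product end of the path. The calculation gives a -78.8 kcal/mol reaction energy in electronic energy between the minima at the two ends of the path at B3LYP-D3(BJ)/def2-SVP in the gas phase.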